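A: On the left of `C[Si](C)(C)O[C@H:8]1[CH2:3][CH:9]=[N:1]1>>C[Si](C)(C)O/[CH:8]=[N:1]/[CH:9]=[CH2:3]` a trimethylsilyloxy group sits on C8, which also holds one hydrogen and is bonded to N1 and C3.

B: What stands next to C8 in the ring?

A: On one side C3, a methylene carbon. On the other side N1, which has a double bond to C9. C9 holds one hydrogen and closes the ring through its bond to C3. N1, C8, C3 and C9 make a four-membered ring with one double bond.

B: And the structure on the right?

A: It has no ring. The atoms run as a chain: the silyloxy oxygen, C8, N1, C9, C3. Two double bonds stand in that chain, one between C8 and N1, the other between C9 and C3.

B: So which bond has to go?

A: C3-C8 breaks. It joins the methylene carbon to the carbon with the silyloxy group, and it is the one ring bond missing on the right.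

B: What becomes of the others?

A: C3-C9 rises to a double bond, N1-C8 rises to a double bond, and C9-N1 drops to a single bond, all in the same step.

B: Does a hydrogen move?

A: No. C3 holds two hydrogens on both sides of the arrow, C8 and C9 one each. The silyl group stays on its oxygen, and that oxygen stays on C8.

B: Then one bond breaks and the double bonds change places along the remaining atoms. How high is the barrier for that?

A: No structure was relaxed in a solvent: each number there rests on single points at the gas-phase geometries and is set against the gas phase; energies are electronic, at B3LYP-D3(BJ)/def2-SVP, the barrier counted from the minimum at the reactant end of the path; 0.5 kcal/mol or less counts as about the same.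

A: For the opening of the ring the calculation finds a barrier of 20.3 kcal/mol in the gas phase.

B: The conductor-like model raises the barrier by 0.5 kcal/mol in acetonitrile and raises it by 0.3 kcal/mol in toluene: both count as about the same as in the gas phase.

A: SMD raises the barrier by 1.3 kcal/mol in acetonitrile and raises it by 0.9 kcal/mol in toluene.

B: For acetonitrile SMD leaves the barrier 0.8 kcal/mol above the conductor-like model's, the larger of the two gaps between the models.

A: Charges are IAO charges.

B: The labelled atoms are C8 with the silyloxy group, the methylene carbon C3, the ring carbon C9 and the ring nitrogen N1, and at them C3-C8 breaks, C3-C9 and N1-C8 rise to double bonds, and C9-N1 drops to a single bond.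

A: At the transition state the labelled atoms bear 0.12 e more charge, signs aside, than at the reactant end of the path.

A: Take 100 steps computed alike whose labelled atoms bear over 0.10 e more charge, signs aside, at the transition state: acetonitrile in the conductor-like model lowers the barrier in 64 of them, leaves it about the same in 20 and raises it in 16; this step is among the 20 with about the same barrier; in SMD acetonitrile raises this step's barrier.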